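`C/[CH:5]=[CH:2]/[CH:9]=[CH2:8].N#C/[CH:3]=[CH:7]\C#N>>C[C@@H:5]1[CH:2]=[CH:9][CH2:8][C@@H:3](C#N)[C@H:7]1C#N`

`CS/[CH:5]=[CH:2]/[CH:9]=[CH2:8].N#C/[CH:3]=[CH:7]\C#N>>CS[C@H:5]1[CH:2]=[CH:9][CH2:8][C@H:3](C#N)[C@@H:7]1C#N`

Each of the two reactions drawn here, read from left to right, is a Diels-Alder reaction.

Both reactions share the same dienophile, an alkene whose two carbons, C3 and C7, each carry one cyano group, with the two cyano groups drawn on the same side of the double bond. They also share the same diene skeleton, a chain of four carbons running C8, C9, C2, C5, with a methylene end at C8 and double bonds at C8-C9 and C2-C5. In the methyl member and the methylthio member alike, two bonds form: C8-C3 and C5-C7. C8-C9, C2-C5 and C3-C7 each drop to a single bond, and C9-C2 rises to a double bond.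

The one group that is changed stands on C5. In the methyl member it is a methyl group; in the methylthio member it is a methylthio group, attached through its sulfur atom. C5 is an end of the diene and gains a bond in the reaction, so the changed group stands directly on a reacting atom.

Each product is a cyclohexene, a ring of six carbons running C5, C2, C9, C8, C3, C7, with its one double bond at C9-C2. C3 and C7 each keep their cyano group, and C8 is a ring methylene. The changed group on C5 stands next to the cyano-bearing C7.

Which barrier is the lower is said only for gaps over 1.0 kcal/mol; both members' barriers are counted from the separated molecules; the numbers compared are electronic energies in the gas phase; both levels are asked on one set of geometries, optimised at B3LYP-D3(BJ)/def2-SVP. The members are compared by their exo transition states, and the endo ones are left out.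

The methyl member's barrier stands at 14.8 kcal/mol and the methylthio member's at 13.5 kcal/mol at M06-2X/def2-TZVP, a gap of 1.3 kcal/mol with the methylthio member as the lower.

For the methyl member the barrier at ωB97M-V/def2-TZVP is 16.0 kcal/mol, for the methylthio member it is 14.5 kcal/mol; the gap is 1.5 kcal/mol, and the lower barrier is the methylthio member's.

Between M06-2X/def2-TZVP and ωB97M-V/def2-TZVP the two barriers move by +1.2 kcal/mol (the methyl member) and +1.0 kcal/mol (the methylthio member); taken as the methylthio member's barrier less the methyl member's, the gap is -1.3 kcal/mol at M06-2X/def2-TZVP and -1.5 kcal/mol at ωB97M-V/def2-TZVP, a move of 0.2 kcal/mol.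

Over 3,577 counted pairs, made of 3,821 reactions of this class, a gap moves by 0.2 kcal/mol in the median where a barrier moves by 0.8 kcal/mol (sizes alone), and by 0.3 kcal/mol or less in eight pairs of ten; 1,957 of the pairs have a gap that is called at M06-2X/def2-TZVP: at ωB97M-V/def2-TZVP the order is kept in 1,832 of these, turned round in none and too close to call in 125; this pair is one of those counted.

With a further pair of the class in view, the gap at ωB97M-V/def2-TZVP is usually found within 0.3 kcal/mol of the gap at M06-2X/def2-TZVP; a barrier by itself moves by 0.8 kcal/mol in the median, at least twice as far as a gap (0.2 kcal/mol); these numbers are on the change of level alone, not on how true either level is.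

For this pair the gap's move is 0.2 kcal/mol: within the 0.3 kcal/mol of eight in ten; the order of the two holds, with the methylthio member the lower at M06-2X/def2-TZVP as at ωB97M-V/def2-TZVP.

How often such an estimate holds was counted on some computed cases of the class; for further cases it may hold less often.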